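`c1ccc([C:1]#[N+:7][S-:9])cc1.C[C:2]#[C:5]C`

Groups at the reacting atoms, as drawn: a phenyl ring on C1, one methyl group on C2, one methyl group on C5, and no substituent on N7 or S9. The whole step, with its labels: `c1ccc([C:1]#[N+:7][S-:9])cc1.C[C:2]#[C:5]C>>C[c:2]1[c:1](-c2ccccc2)[n:7][s:9][c:5]1C`. The step drawn here, read from left to right, is a 1,3-dipolar cycloaddition of a nitrile sulfide to an alkyne.

Note to self, start with the nitrile sulfide: it is a three-atom chain of C1, N7 and S9, attached to the phenyl ring through C1. C1-N7 is drawn as a triple bond. N7 carries a formal positive charge and S9 a formal negative charge, and S9 sits at the end of the chain, bonded to N7 alone. The molecule is neutral overall.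

The partner is a small symmetric alkyne. C2-C5 is drawn as a triple bond, with one methyl group at each end and no hydrogen on either alkyne carbon. The two ends are identical as drawn, and only the labels tell C2 from C5.

Now the changes. Two bonds form between the molecules: C1-C2 joins the carbon end of the chain to one alkyne carbon, and S9-C5 joins the sulfur end to the other. Nothing breaks outright, and the nitrogen-sulfur link stays in place.

The product has a new five-membered ring of three carbons, one nitrogen and one sulfur, and the formal charges are gone. In a Kekulé drawing of it, C1-N7 and C2-C5 are double bonds, C1 bears the phenyl ring, and C2 and C5 each keep their methyl group.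

Geometries from B3LYP-D3(BJ)/def2-SVP; on them electronic energies in the gas phase, barriers from the separated molecules. This step's barrier is 11.5 kcal/mol at B3LYP-D3(BJ)/def2-SVP and 15.1 kcal/mol at ωB97M-V/def2-TZVP: it moves by +3.6 kcal/mol. Of its class 298 steps are computed alike: for them that move has a median of +3.9 kcal/mol, and eight of ten lie between +3.2 kcal/mol and +5.3 kcal/mol: this step lies inside that span. What to allow for on a next step of this class computed alike: 1.4 kcal/mol around the barrier at B3LYP-D3(BJ)/def2-SVP with the class's median added, as in eight of ten or more of these steps. On this step itself 11.5 kcal/mol with the median added gives 15.4 kcal/mol, 0.3 kcal/mol from the 15.1 kcal/mol at ωB97M-V/def2-TZVP: within that allowance.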